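What strikes anyone seeing only the structures is a silyl group on a ring carbon: `Fc1cc(F)cc([C:9]2=[CH:2][CH:8]=[CH:3][C@@H:6]2[SiH3:7])c1>>Fc1cc(F)cc([C:9]2=[CH:6][C@@H:3]([SiH3:7])[CH:8]=[CH:2]2)c1`. As drawn, from left to right, this step is a [1,5]-sigmatropic shift of a silyl group around a cyclopentadiene ring. The ring as drawn has five members, C9, C2, C8, C3 and C6, and a difluorophenyl group sits on C9 on both sides. C6 carries the silyl group on the left and C3 carries it on the right, and these two carbons are joined to each other. Si7-C6 breaks and Si7-C3 forms. C6-C9 and C8-C2 each rise to a double bond, and C3-C8 and C2-C9 each drop to a single bond.

The forecaster reasoned that the two ends of the shift lay next to each other on the ring. It thought of silicon as an excellent group to move, with large, diffuse valence orbitals that could bridge both carbons at once. The forecaster argued that the long, polarisable bond to carbon should let such a bridged transition state form easily. From the structures one would expect the silicon to stand roughly symmetrically between C3 and C6. The forecaster expected both partial bonds to be clearly stretched beyond a normal silicon-carbon single bond and to remain unbroken. The partial bond to C3 was expected to be marginally longer than the one to C6. The difluorophenyl group should stay conjugated on C9 throughout, and it should only perturb the barrier. The forecaster concluded that the transition state would be central. The forecaster judged the ring rigid and the shift concerted, and it expected these two features to hold the barrier down. The electron-withdrawing fluorines were thought to stabilise the reactant diene slightly, and that would add to the barrier.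

The calculation takes up these points one at a time, beginning with the geometry around the silicon. The bond to C6 is the natural place to begin, with Si7-C6 at 1.92 Å at the reactant end of the path and Si7-C6 at 2.16 Å at the transition state. The forecast of 2.20 Å for Si7-C6 was 0.04 Å too long, which counts as a hit. The calculation has the new bond to C3 as Si7-C3 at 1.92 Å at the product end of the path and Si7-C3 at 2.14 Å at the transition state. The forecast of 2.24 Å for Si7-C3 was 0.10 Å too long, which counts as a hit. Set side by side, Si7-C3 at the transition state, 2.14 Å, and Si7-C6, 2.16 Å, are about the same.

Lengths give only part of the description of the saddle point, and the electronic structure supplies the rest. Here bond orders are Wiberg bond orders in the IAO basis and charges are IAO charges, at B3LYP-D3(BJ)/def2-SVP. The two bonds to silicon carry an Si7-C3 bond order of 0.44 at the transition state and an Si7-C6 bond order of 0.42. The two ring bonds drawn double on the right carry a C6-C9 bond order of 1.30 and a C8-C2 bond order of 1.48. The two ring bonds drawn double on the left carry a C3-C8 bond order of 1.32 and a C2-C9 bond order of 1.37.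

The three atoms at the centre of the shift can then be followed by their charges. The silicon carries a charge of 0.65 e on Si7 at the reactant end of the path and a charge of 0.68 e on Si7 at the transition state. The carbon that gives up the silyl group carries a charge of -0.35 e on C6 at the reactant end of the path and a charge of -0.24 e on C6 at the transition state. The carbon that receives it carries a charge of -0.15 e on C3 at the reactant end of the path and a charge of -0.24 e on C3 at the transition state.

The bond orders also place the saddle point along the path. Si7-C3 has made 52% of its change in bond order, and Si7-C6 has made 51% of its change in bond order. On average the two forming and breaking bonds stand at 52% of their change in bond order, and the step has a synchronicity of 0.99 at the transition state. The blind forecast that the transition state would be central holds: the transition state is central. In the calculation, the path has a single stage.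

Energies remain. For these, unless something else is named, an energy here is an electronic energy at ωB97X-D/def2-TZVP on geometries from B3LYP-D3(BJ)/def2-SVP in the gas phase, and a barrier is counted from the reactant at its lowest located minimum. The two ends of the path are related by a reaction energy of 0.9 kcal/mol in electronic energy between the separate, relaxed molecules of the two sides at ωB97X-D/def2-TZVP//B3LYP-D3(BJ)/def2-SVP in the gas phase. The climb to the saddle point comes out as a 13.3 kcal/mol barrier in electronic energy above the reactant at its lowest located minimum at ωB97X-D/def2-TZVP//B3LYP-D3(BJ)/def2-SVP in the gas phase. The blind forecast of 14.5 kcal/mol for the barrier in electronic energy above the reactant at its lowest located minimum at ωB97X-D/def2-TZVP//B3LYP-D3(BJ)/def2-SVP in the gas phase was 1.2 kcal/mol too high, which counts as a hit.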